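The ring in which the bonds change is the four-membered ring of the reactant, made of three carbon atoms and one nitrogen atom, in `CO[CH:1]1[CH2:2][N:5](C)[CH2:7]1>>CO[CH:1]=[CH2:7].C[N:5]=[CH2:2]`. A carbon-carbon bond breaks, a carbon-nitrogen bond breaks, a carbon-carbon single bond becomes a double bond and a carbon-nitrogen single bond becomes a double bond: this pattern the step shares with the other members of its class, steps that start from one molecule, all from two public data sets, all recomputed at one level. In the steps of one class the same bonds change and the same ones share an atom; the members have at most 9 non-hydrogen atoms. The reactant is a neutral, saturated cyclic amine. In its ring, C1 is bonded to C2, C2 to N5, N5 to C7, and C7 back to C1. C1 is a ring carbon with one hydrogen and a methoxy group, attached through the oxygen. C2 and C7 are methylene carbons, and each lies between C1 and N5. N5 is a tertiary amine nitrogen whose third substituent is a methyl group. Two ring bonds break, C1-C2 and N5-C7, and these two share no atom. C1-C7 rises to a double bond, and so does C2-N5. In place of the ring stand two neutral molecules. The new carbon-carbon double bond belongs to `[CH2:7]=[CH:1]OC`, an enol ether in which C1 bears the methoxy group and one hydrogen and C7 bears two hydrogens. The new carbon-nitrogen double bond belongs to `[CH2:2]=[N:5]C`, an imine in which C2 bears two hydrogens and N5 bears the methyl group. In this class one molecule passes through the saddle point; level, geometries and harmonic frequencies: B3LYP-D3(BJ)/def2-SVP; an ideal gas, 298.15 K, 1 atm; barriers count from the minimum at the reactant end of the path. A free energy of activation holds more than the electronic barrier: the changes in zero-point energy and thermal enthalpy, and the entropy change times minus the temperature. A correction of -4.4 kcal/mol leads from this step's barrier of 88.7 kcal/mol in electronic energy to 84.3 kcal/mol in free energy. -1.0 kcal/mol is the entropy term by itself: translation and nearly all rotation of the single molecule carry through to the saddle point unchanged. Over 77 counted steps of the class: a median correction of -3.5 kcal/mol, -4.7 kcal/mol to -2.2 kcal/mol for four in five; this step's correction lies inside that range. To estimate a further step of this class, take 3.5 kcal/mol off its electronic barrier and expect to be within 1.3 kcal/mol, as for at least four in five counted steps. What the median correction gives here, 85.2 kcal/mol, misses the computed 84.3 kcal/mol by 0.9 kcal/mol: inside the margin.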